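`C[C:8](=[O:4])[C@H:7](c1ccncc1)[SiH3:2]>>C/[C:8]([O:4][SiH3:2])=[CH:7]/c1ccncc1`

`C[C:8](=[O:4])[C@@H:7](c1cccnc1)[SiH3:2]>>C/[C:8]([O:4][SiH3:2])=[CH:7]/c1cccnc1`

As drawn, from left to right, either reaction is a 1,3-shift of a silyl group from carbon to oxygen.

Apart from the drawn configuration at C7, which is arbitrary because both enantiomers of each reactant react alike, the single change between the two structures is the place of the nitrogen in the six-membered pyridine ring on C7. In the 4-pyridyl member that nitrogen lies opposite the ring carbon bonded to C7; in the 3-pyridyl member one ring carbon stands between the nitrogen and the ring carbon bonded to C7. Each reactant is a ketone. C8 carries a methyl group and is double-bonded to O4, and its neighbour C7 carries a hydrogen, the silyl group through Si2, and the pyridyl ring. In both members Si2-O4 forms and Si2-C7 breaks, C8-O4 drops to a single bond, and C7-C8 rises to a double bond. The changed group sits directly on C7, a reacting atom, the carbon that gives up Si2. The ring nitrogen is not one of the reacting atoms in either member, and no bond of the ring forms or breaks. Each product is a silyl enol ether: C7 holds its hydrogen and the pyridyl ring, and C8 holds its methyl group and O4, which now bears the silyl group.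

Gaps of 1.0 kcal/mol or less are left uncalled; the barriers are given in electronic energy, all of them at B3LYP-D3(BJ)/def2-SVP; the two barriers have the same kind of zero: the reactant at its lowest located minimum; no structure is optimised anew in the solvent model: the geometries are the gas-phase ones. The 4-pyridyl member comes to a barrier of 30.6 kcal/mol in the gas phase, the 3-pyridyl member to one of 32.0 kcal/mol; between the two lies a gap of 1.4 kcal/mol, the 4-pyridyl member being the lower. The barriers in a conductor-like polarizable continuum model of acetonitrile are 30.6 kcal/mol for the 4-pyridyl member and 32.1 kcal/mol for the 3-pyridyl member: the two lie 1.5 kcal/mol apart, and the 4-pyridyl member has the lower barrier. Between the gas phase and the conductor-like model of acetonitrile the two barriers move by 0.0 kcal/mol (the 4-pyridyl member) and +0.1 kcal/mol (the 3-pyridyl member): the gap (the 3-pyridyl member's barrier less the 4-pyridyl member's) goes from +1.4 kcal/mol to +1.5 kcal/mol and so moves by 0.1 kcal/mol. Across 196 counted pairs of 185 reactions in this class, the sizes of the moves have these medians: 0.8 kcal/mol for a barrier, 0.5 kcal/mol for a gap; for eight of ten gaps the move is 0.9 kcal/mol or less; of the 127 pairs whose gap is called in the gas phase, the order in the conductor-like model of acetonitrile is the same in 114, the reverse in none and too close to call in 13; this pair is among those counted. For a further pair of this class, the gap in the gas phase carries over to the conductor-like model of acetonitrile as it is, within 0.9 kcal/mol in eight cases of ten; against a gap's 0.5 kcal/mol, a barrier's own median move is 0.8 kcal/mol: more, but not twice as much; these numbers leave aside how near the continuum model comes to the truth. Worked on this pair: a move of 0.1 kcal/mol, within the allowance of 0.9 kcal/mol; the 4-pyridyl member has the lower barrier in the gas phase and in the conductor-like model of acetonitrile alike: the order holds.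

How often such an estimate holds was counted on some computed cases of the class; for further cases it may hold less often.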